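The diene `CO/[CH:1]=[CH:3]/[CH:9]=[CH:7]/C` bears a methoxy group on C1 and a methyl group on C7, the two carbons at its ends, with C3 and C9 between them. The alkene `NC(=O)[CH:8]=[CH2:5]` bears a carbamoyl group on C8, and its other carbon, C5, is a methylene end. Each end of the diene must bond to one carbon of the alkene, and there are two ways to pair them. Path 1 and path 2 join C7 to C5 and C1 to C8, as drawn for path 2 in `CO/[CH:1]=[CH:3]/[CH:9]=[CH:7]/C.NC(=O)[CH:8]=[CH2:5]>>CO[C@H:1]1[CH:3]=[CH:9][C@@H:7](C)[CH2:5][C@@H:8]1C(N)=O`. Path 3 and path 4 join C7 to C8 and C1 to C5, as drawn for path 3 in `CO/[CH:1]=[CH:3]/[CH:9]=[CH:7]/C.NC(=O)[CH:8]=[CH2:5]>>CO[C@H:1]1[CH:3]=[CH:9][C@@H:7](C)[C@@H:8](C(N)=O)[CH2:5]1`. In all four paths, C9-C3 rises to a double bond, C7-C9 and C3-C1 drop to single bonds, and C5-C8 drops to a single bond. Within each pairing the two paths go by different names: path 1 and path 3 are endo, path 2 and path 4 exo. In every case the reacting atoms form a ring of six atoms.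

The forecaster reasoned that the methoxy group would give C7 the largest share of the donor orbital and that the amide group would concentrate the acceptor orbital on C5. It reasoned that C7 with C5 and C1 with C8 would be the best electronic match. The forecaster expected that path 3 and path 4 would both lie above path 1 and path 2 because they would pair the mismatched ends and would bring the amide-bearing carbon onto the methyl-bearing carbon. The forecaster thought that within each pair the endo path would lie below the exo path because the amide carbonyl would gain a stabilising overlap with the developing diene π system. The forecaster expected that the barriers would rise in the order path 1, path 2, path 3, path 4. Unless something else is named, an energy here is an electronic energy at ωB97M-V/def2-TZVP on geometries from B3LYP-D3(BJ)/def2-SVP in the gas phase and a barrier is counted from the separated molecules. The blind forecast that the barriers would rise in the order path 1, path 2, path 3 and path 4 does not hold: in rising order of the barrier in electronic energy above the separated molecules at ωB97M-V/def2-TZVP//B3LYP-D3(BJ)/def2-SVP in the gas phase: path 2, 16.5 kcal/mol, and path 1, 16.6 kcal/mol, and path 4, 17.5 kcal/mol, about the same; path 3, 18.6 kcal/mol.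

Now the transition states. Bond orders are Wiberg bond orders in the IAO basis, at B3LYP-D3(BJ)/def2-SVP. Path 1 shows 2.05 Å for C7-C5 and 2.43 Å for C1-C8 at the transition state of path 1, and the two forming bonds have made 36% of their change in bond order on average. C7-C5 is further along than C1-C8 at the transition state of path 1. The optimised structure for path 2 has 2.05 Å for C7-C5 and 2.43 Å for C1-C8 at the transition state of path 2, and the two forming bonds have made 37% of their change in bond order on average. At the transition state of path 2, C7-C5 is further along than C1-C8. On the other pairing, path 3 comes to 2.28 Å for C7-C8 and 2.12 Å for C1-C5 at the transition state of path 3, and the two forming bonds have made 39% of their change in bond order on average. For path 4, C7-C8 at the transition state of path 4, 2.36 Å, is longer than C1-C5, 2.08 Å, and the two forming bonds have made 38% of their change in bond order on average at the transition state of path 4. The transition state is early in all four paths. On the balance of the two forming bonds, in rising order of the synchronicity at the transition state: path 1, 0.70, and path 2, 0.73, about the same; path 4, 0.84, and path 3, 0.89, about the same.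

Back at the barriers, for the two paths that form C7-C5, the barrier in electronic energy above the separated molecules at ωB97M-V/def2-TZVP//B3LYP-D3(BJ)/def2-SVP in the gas phase of path 2 and that of path 1 lie 0.1 kcal/mol apart, which counts as about the same. Path 2 and path 1 lie too close to name a winner. Between path 2 and path 4, the barrier in electronic energy above the separated molecules at ωB97M-V/def2-TZVP//B3LYP-D3(BJ)/def2-SVP in the gas phase of path 2 lies 1.1 kcal/mol below that of path 4. Beside these, the barrier in electronic energy above the separated molecules at ωB97M-V/def2-TZVP//B3LYP-D3(BJ)/def2-SVP in the gas phase of path 2 lies 2.1 kcal/mol below that of path 3. The four paths span a range of 2.1 kcal/mol between the lowest and the highest value of the barrier in electronic energy above the separated molecules at ωB97M-V/def2-TZVP//B3LYP-D3(BJ)/def2-SVP in the gas phase in the series. For the step as a whole, in rising order of the reaction energy in electronic energy between the separate, relaxed molecules of the two sides at ωB97M-V/def2-TZVP//B3LYP-D3(BJ)/def2-SVP in the gas phase: path 2, -42.6 kcal/mol, and path 4, -42.6 kcal/mol, and path 1, -41.9 kcal/mol, about the same; path 3, -40.2 kcal/mol.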